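At the reactant end of the path, before any bond has started to change, the step is drawn as `[CH:3]#[N+:2][CH2-:8].C[Si](C)(C)CC[C:6]#[CH:5]>>C[Si](C)(C)CC[C:6]1=[CH:5][CH2:8][N:2]=[CH:3]1`. The step drawn here, read from left to right, is a 1,3-dipolar cycloaddition of a nitrile ylide to an alkyne. The ylide is `[CH:3]#[N+:2][CH2-:8]`, a chain of three heavy atoms: C3, N2 and C8. C3 carries one hydrogen and is joined to N2 by a triple bond. N2 carries no hydrogen and bears the formal positive charge. C8 is a methylene end with the formal negative charge, and a single bond joins it to N2. The alkyne is `C[Si](C)(C)CC[C:6]#[CH:5]`, and its triple bond lies between C6 and C5. C5 is the terminal carbon and carries one hydrogen. C6 carries no hydrogen; it bears a chain of two methylene groups that ends in a trimethylsilyl group. The silicon atom stands three bonds away from C6, and none of the reacting atoms is bonded to it.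

Two new bonds join the ends of the ylide to the ends of the alkyne. C3-C6 forms between the ylide carbon with one hydrogen and the alkyne carbon with the chain. C8-C5 forms between the methylene end and the terminal carbon of the alkyne. No bond is drawn as breaking. C6-C5 is drawn triple in the alkyne and double in the product. The link between C3 and N2 is likewise drawn triple in the ylide and double in the product, while N2-C8 is drawn single on both sides.

The product, `C[Si](C)(C)CC[C:6]1=[CH:5][CH2:8][N:2]=[CH:3]1`, holds a five-membered ring of four carbons and one nitrogen. Going round that ring from N2, the atoms run C8, C5, C6, C3 and back to N2. No formal charge remains on N2 or C8. C8 keeps its two hydrogens and now stands between N2 and C5. C5 and C3 each keep their one hydrogen. C6 keeps the chain with the trimethylsilyl group, which is the sole substituent on the ring, and every bond of that chain is drawn alike on both sides.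

Counted from the complex of the two partners, the energies are electronic, at B3LYP-D3(BJ)/def2-SVP in the gas phase; how far a bond has come is measured by the share made of its change in Wiberg bond order from end to end of the path. The barrier comes to 12.7 kcal/mol, the reaction energy to -86.7 kcal/mol. The saddle point has C3-C6 at 2.46 Å (bond order 0.21) and C8-C5 at 2.43 Å (bond order 0.23). 20%: so far, on the mean, the two forming bonds have come at the saddle point; over 207 steps of the class, computed alike, the median is 19%, and the middle eight tenths run from 16% to 20%: this step lies at the upper edge of that span, within a point of its end. Halved at the median of their reaction energies, -86.8 kcal/mol, these steps show a median of 18% at the saddle points of the more downhill half and of 19% in the other half: within a point of each other: in this class the two halves do not part; this step is of the less downhill half. Beside two other classes computed alike, from the most downhill on, each with its median reaction energy and the median of how far the bonds have come at its saddle points: this step's own class, 207 steps: -86.8 kcal/mol, 19%; 53 steps of the kind a [2+2] cycloaddition of a ketene with an alkene to a cyclobutanone: -28.4 kcal/mol, 41%; 72 steps of the kind a [3,3]-sigmatropic shift of an allylic azide (Winstein rearrangement): +3.5 kcal/mol, 52%. A next step of this step's class has 3 points to allow for around the class's median: eight of ten or more of its steps keep within that.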